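On the left of `C[Si:8](C)(C)[C:7](c1cccc(Cl)c1)=[O:9]>>C[Si:8](C)(C)[O:9][C:7]c1cccc(Cl)c1`, C7 is a carbonyl carbon with three neighbours: O9 through a double bond, Si8 through a single bond, and one carbon of an aromatic ring. Si8 belongs to a trimethylsilyl group, and its four neighbours are three methyl groups and C7. O9 has C7 as its one neighbour and carries nothing else. None of C7, O9 and Si8 bears a hydrogen. The aromatic ring is a benzene ring of six carbons with a single chlorine on it. The chlorine stands at the meta position, counted from the ring carbon bonded to C7, and so sits on the ring and on none of the three atoms named above. The right side of the drawing, `C[Si](C)(C)O[C]c1cccc(Cl)c1`, holds the same atoms in a new arrangement: one molecule goes in, and one isomer of it comes out.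

As drawn, from left to right, this step is a 1,2-shift of silicon from carbon to oxygen in an acylsilane.

Now take the change atom by atom. Si8-C7 breaks. Si8-O9 forms. C7-O9 drops to a single bond. That makes one bond formed, one broken and one with a changed order, all in the same step. Silicon keeps its three methyl groups and still has four neighbours, with O9 now in the place that C7 held. O9 goes from one neighbour to two, and stands as the link between Si8 and C7. C7 keeps its aromatic ring and ends with just two neighbours, the ring carbon and O9. As drawn, C7 in the product is therefore a carbene carbon, bearing a trimethylsilyloxy group on one side and the chlorine-carrying ring on the other. The three methyl groups, the ring and its chlorine appear unchanged on both sides of the arrow. The whole change in bonding is confined to C7, O9 and Si8.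

At B3LYP-D3(BJ)/def2-SVP in the gas phase: electronic energies, counted from the minimum at the reactant end of the path; a bond's progress is the share made of its change in Wiberg bond order between the path's two ends.

The barrier comes to 35.5 kcal/mol, the reaction energy to +28.0 kcal/mol.

The saddle point in numbers: Si8-O9 1.88 Å (bond order 0.40) and Si8-C7 2.04 Å (bond order 0.48).

At the saddle point the two forming and breaking bonds have come 51% of their way on the mean; its class, 50 steps computed alike, has a median of 56%, with eight of ten from 50% to 62%: this step lies at the lower edge of that span, within a point of its end.

Up to a reaction energy of +32.5 kcal/mol, their median, these steps make up the less uphill half, with saddle points at a median of 51%; the other half at 58%: in this class the bonds have come less far at the saddle points of the less uphill steps; this step is of the less uphill half.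

Its class beside two others computed alike, in the order of their median reaction energies; each gives that median and the median of how far the bonds have come at the saddle points: 39 steps of the kind a 1,3-dipolar cycloaddition of a nitrile imine to an imine: -52.4 kcal/mol, 21%; 165 steps of the kind a [3,3]-sigmatropic rearrangement of an allylic cyanate or thiocyanate to an isocyanate or isothiocyanate: -29.7 kcal/mol, 38%; this step's own class, 50 steps: +32.5 kcal/mol, 56%.

On a next step of this step's class allow for 6 points to either side of the class's median: eight of ten or more of its steps lie within that; less far the less uphill that next step is.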